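`C[CH2:7][O:1]/[C:6](N)=[N:8]/N`

The reactant carries an ethyl group on O1, and O1 is bonded to C6. C6 bears an amino group and is joined by a double bond to N8, and N8 carries an amino group of its own. The methylene carbon of the ethyl group, C7, is the atom that moves. The step as drawn is `C[CH2:7][O:1]/[C:6](N)=[N:8]/N>>C[CH2:7][N:8](N)[C:6](N)=[O:1]`. Reading the two sides against each other, C7 starts on oxygen and ends on nitrogen, with its methyl group still attached. One bond forms, C7-N8, and one breaks, C7-O1. C6-O1 rises to a double bond and C6-N8 drops to a single bond. The two amino groups remain bonded to C6 and to N8. In the product C6 carries its amino group, N8 and a doubly bonded O1, while N8 bears the ethyl group and its amino group. At the transition state the reacting atoms C7, O1, C6 and N8 form a ring of four atoms. For judging how these bonds change, by bond order is meant the Wiberg bond order in the IAO basis.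

From these structures one would expect N8 to act as the nucleophile toward C7, with O1 as the leaving group. The forecaster reasoned that the four-membered arrangement would force N8 onto roughly the same side of C7 as the departing O1. It concluded that attack from the back would be impossible. The forecaster inferred that this constrained shift would fix the height of the barrier, and that the groups on C6 would not remove that demand. The forecaster reasoned that O1 would have to release C7 before N8 could bond properly at that angle, so the carbon-oxygen bond should stretch ahead of carbon-nitrogen formation. The forecaster expected a single concerted event with no intermediate. The forecaster argued that a downhill step would pull the transition state toward the reactant side, while the need to detach the ethyl group would push it back; it concluded that the transition state should be roughly central.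

With these expectations set down, the reaction can be followed from the reactant end. For that climb, unless something else is named, an energy here is an electronic energy at B3LYP-D3(BJ)/def2-SVP in the gas phase, and a barrier is counted from the minimum at the reactant end of the path. The atoms to watch are C7 and its two partners, O1 and N8. At 25% of the stretch of the path in which the bonds change the electronic energy at B3LYP-D3(BJ)/def2-SVP in the gas phase is 41.7 kcal/mol above the minimum at the reactant end of the path, with C7-N8 at 2.31 Å (bond order 0.15), C7-O1 at 1.92 Å (0.62). The next question is where the saddle point stands on this stretch. The transition state lies at 41% of the stretch of the path in which the bonds change. How high is it? The calculation finds a 48.8 kcal/mol barrier in electronic energy above the minimum at the reactant end of the path at B3LYP-D3(BJ)/def2-SVP in the gas phase. Beside that value stands a 53.3 kcal/mol barrier in electronic energy above the minimum at the reactant end of the path at ωB97M-V/def2-TZVP//B3LYP-D3(BJ)/def2-SVP in the gas phase. As for the height, the blind forecast of 50.0 kcal/mol for the barrier in electronic energy above the minimum at the reactant end of the path at B3LYP-D3(BJ)/def2-SVP in the gas phase came out 1.2 kcal/mol too high, which counts as a hit. Turning to its placement, the blind forecast that the transition state would be central holds: judged by how far the bond changes have come, the transition state is central.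

What does the saddle point hold for the two bonds at C7? At the transition state, C7-N8 is less advanced than C7-O1. And where does each one pass its midpoint? C7-O1 is half changed at 35% of the stretch of the path in which the bonds change, and C7-N8 is half changed at 51% of that stretch. Concerning the sequence, the blind forecast that C7-O1 would change before C7-N8 along the path has the numbers leaning its way: they put C7-O1 ahead, though not by enough on every measure for a firm call. The forecast that the path would run in one stage holds: along the path the bonds change in one stage.

Beyond the saddle point the same two contacts remain the thing to look at. At 99% of the stretch of the path in which the bonds change the electronic energy at B3LYP-D3(BJ)/def2-SVP in the gas phase is 4.4 kcal/mol below the minimum at the reactant end of the path, with C7-N8 at 1.64 Å (bond order 0.89), C7-O1 at 2.49 Å (0.02). The point at 99% of that stretch is not the path's end: its energy stands 18.3 kcal/mol above the minimum at the product end of the path. The step as a whole has a reaction energy of -22.7 kcal/mol in electronic energy between the minima at the two ends of the path at B3LYP-D3(BJ)/def2-SVP in the gas phase.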